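Student: When `[CH2:6]=[C:1](C)C` meets `N[NH:5][CH:9]=[C:8]=[O:2]` and ends as `CC1(C)CC1C(=O)NN`, in what sequence do the bonds change, and how high is the climb?

Let us begin with what the drawings show. In the alkene, C1 carries two methyl groups and C6 is a plain methylene end. In the other partner, C9 bears one hydrogen and the nitrogen N5, which in turn carries an amino group. C9 is doubly bonded to C8, and C8 is doubly bonded to O2. In the product, C9 sits in a three-membered ring with C1 and C6, and N5 is found on the carbonyl carbon C8. Reading one drawing against the other gives the list of changes. N5-C8 forms, C1-C9 forms and C9-C6 forms. C9-N5 breaks. C9-C8 drops to a single bond, and C1-C6 drops to a single bond. With labels the whole step is `C[C:1](C)=[CH2:6].N[NH:5][CH:9]=[C:8]=[O:2]>>C[C:1]1(C)[CH:9]([C:8](=[O:2])[NH:5]N)[CH2:6]1`.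

A forecaster who saw only these structures pictured a hidden carbene transfer. The forecaster reasoned that the nitrogen shift from C9 to C8 would turn C9 into a carbene-like carbon. It expected that carbon to add to the alkene afterwards. The forecaster thought the saddle point would belong to the nitrogen migration, with the ring bonds still long. It therefore guessed that N5-C8 would change before C9-C6. The forecaster expected the ring closure to come as a second stage with no further barrier, so the path would run in two stages. It judged the saddle to be midway for the nitrogen shift and early for the ring, and it guessed central overall. The forecaster argued that pushing the ketene toward a carbene-like carbon should be costly. It expected incipient bonding to the alkene to offset that cost only in part, so the barrier should be high.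

Now we walk along the computed path. Two conventions come before any number. For the energies, the level is B3LYP-D3(BJ)/def2-SVP in the gas phase and the energies are given in electronic energy, unless something else is named; a barrier is counted from the complex of the two partners. For the bonds, bond orders are Wiberg bond orders in the IAO basis.

The place to look at is the top of the path, with one eye on the nitrogen between its two carbons and the other on the two ring bonds: 36% into the stretch of the path in which the bonds change, the electronic energy at B3LYP-D3(BJ)/def2-SVP in the gas phase stands at 43.6 kcal/mol above the complex of the two partners; N5-C8 is 1.49 Å long (bond order 0.81), C1-C9 is 2.68 Å long (0.11), C9-C6 is 2.34 Å long (0.19), C9-N5 is 1.91 Å long (0.44). As to where that top lies, the transition state comes at 36% of the stretch of the path in which the bonds change. On the position of the saddle, the blind forecast that the transition state would be central does not hold: judged by how far the bond changes have come, the transition state is early.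

What about the sequence? Along the path N5-C8 changes before C1-C9, and along the path C9-N5 changes before C1-C9. The blind forecast that N5-C8 would change before C9-C6 along the path holds: along the path C9-C6 lags behind N5-C8.

Next, look at the ring carbons beyond the top, and at what remains between C9 and N5: 75% into the stretch of the path in which the bonds change, the electronic energy at B3LYP-D3(BJ)/def2-SVP in the gas phase stands at 14.3 kcal/mol below the complex of the two partners; N5-C8 is 1.47 Å long (bond order 0.95), C1-C9 is 1.82 Å long (0.75), C9-C6 is 1.51 Å long (0.95), C9-N5 is 2.48 Å long (0.02). Regarding the shape of the path as a whole, the blind forecast that the path would run in two stages does not hold: the path runs in one stage.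

That leaves your question about the height. The path's own summit corresponds to a 43.6 kcal/mol barrier in electronic energy above the complex of the two partners at B3LYP-D3(BJ)/def2-SVP in the gas phase. Energies at the second level on the same geometries yield a 44.8 kcal/mol barrier in electronic energy above the complex of the two partners at ωB97M-V/def2-TZVP//B3LYP-D3(BJ)/def2-SVP in the gas phase. For the height, then: the blind forecast of 34.0 kcal/mol for the barrier in electronic energy above the complex of the two partners at B3LYP-D3(BJ)/def2-SVP in the gas phase was 9.6 kcal/mol too low.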